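Groups first, read off `C[C:9](=[CH2:6])[N-:1][N+:5]#[C:2]c1ccc(C#N)cc1>>C[C:9]1=[N:1][N:5]=[C:2](c2ccc(C#N)cc2)[CH2:6]1`: C2 carries a para-cyanophenyl ring, C9 carries a methyl group, and C6 is a methylene end with two hydrogens. The reactant is one open chain of five atoms, in the order C6, C9, N1, N5, C2. C6 is double-bonded to C9, C9 is singly bonded to N1, N1 is singly bonded to N5, and N5 is triply bonded to C2. N1 bears a formal negative charge and N5 a formal positive charge, so the molecule is neutral overall. In the reaction the two ends of the chain meet: C2-C6 forms, and as drawn nothing breaks. Along the chain the drawn bonds shift: C9-C6 drops to a single bond, N1-C9 rises to a double bond, and C2-N5 drops to a double bond. What is new in the product is a five-membered ring. C6 is now a ring methylene, and neither nitrogen carries a formal charge.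

Of this reaction's class 32 reactions are computed by us and summarised on a card (the numbers of one class's reactions, counted together); each is, as drawn, a 1,5-electrocyclisation of an N-vinyl nitrile imine; all of them start from a nitrile imine with a prop-1-en-2-yl group on the end nitrogen and a carbon group on the nitrile carbon or an N-vinyl nitrile imine with a group on the nitrile carbon and none on the vinyl group. A barrier counts from the minimum at the reactant end of the path; all energies are electronic, at ωB97M-V/def2-TZVP//B3LYP-D3(BJ)/def2-SVP in the gas phase. The barriers on the card centre on a median of 13.7 kcal/mol and, for eight of ten, stay between 13.0 kcal/mol and 14.7 kcal/mol. Tried on its own members, each left out in turn, the median of the others misses the calculated barrier by 0.6 kcal/mol on the mean; 97% of these estimates lie within two kcal/mol. Estimated from the other members alone, this reaction's barrier is 13.8 kcal/mol. For this reaction the calculation gives a barrier of 13.7 kcal/mol. This barrier lies inside the span in which eight of ten of the card's barriers lie. The estimate came out 0.1 kcal/mol too high, a miss smaller than the card's mean error of 0.6 kcal/mol. At the saddle point, the card has C2-C6 between 2.40 Å and 2.42 Å in eight of ten reactions and estimates 2.41 Å; calculated: 2.41 Å.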